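Student: When this diazo compound meets this alkyne, which bonds change, and how does the path run from one end to the other?

Tutor: Let us take it slowly and read the groups off the drawing: `C[CH:8]=[N+:4]=[N-:7].c1cc([C:3]#[CH:6])ccn1>>C[C@@H:8]1[N:4]=[N:7][C:3](c2ccncc2)=[CH:6]1`. On the diazo compound, C8 carries a methyl group and one hydrogen. C8 is joined to N4, and N4 is joined to N7, the terminal atom of the chain. As drawn, N4 bears the formal positive charge and N7 the formal negative charge. On the alkyne, C3 carries the pyridine ring, attached opposite the ring nitrogen, and C6 carries one hydrogen.

The step drawn here, read from left to right, is a 1,3-dipolar cycloaddition of a diazo compound to an alkyne.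

Two bonds form: C8-C6 and N7-C3. The drawn product holds a ring of five atoms, and the pyridine ring stays on it as a substituent. C8-N4 drops to a single bond. C6-C3 is drawn as a triple bond on the left and as a double bond on the right, and C3 keeps its pyridine ring while C6 keeps its hydrogen.

Before we walk along the path, two conventions. Here, energies are given in electronic energy at B3LYP-D3(BJ)/def2-SVP in the gas phase and a barrier is counted from the complex of the two partners, unless something else is named. Also, the bond orders are of Wiberg's kind, in the IAO basis.

Now look at the two bonds that form, C8-C6 and N7-C3: the point at 25% of the stretch of the path in which the bonds change has an electronic energy at B3LYP-D3(BJ)/def2-SVP in the gas phase of 13.2 kcal/mol above the complex of the two partners, with 2.19 Å for C8-C6 (bond order 0.31), 2.56 Å for N7-C3 (0.16).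

Where does the transition state lie? The transition state lies at 26% of the stretch of the path in which the bonds change. The climb to it comes out as a barrier of 13.2 kcal/mol at B3LYP-D3(BJ)/def2-SVP in the gas phase, in electronic energy, above the complex of the two partners. Beside that stands a barrier of 15.5 kcal/mol at ωB97M-V/def2-TZVP//B3LYP-D3(BJ)/def2-SVP in the gas phase, in electronic energy, above the complex of the two partners.

Which of the two new bonds has come further there? At the transition state, C8-C6 is further along than N7-C3.

And do C8-C6 and N7-C3 change together or one after the other? Along the path N7-C3 lags behind C8-C6. In terms of the stretch, C8-C6 reaches half of its change at 36% of the stretch of the path in which the bonds change, and N7-C3 reaches half of its change at 64% of that stretch. The path runs in one stage.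

Then look again at C8-C6 and N7-C3, with the drawn ring in mind: the point at 76% of the stretch of the path in which the bonds change has an electronic energy at B3LYP-D3(BJ)/def2-SVP in the gas phase of 21.4 kcal/mol below the complex of the two partners, with 1.55 Å for C8-C6 (bond order 0.96), 1.97 Å for N7-C3 (0.66).

The path goes on beyond the point at 76% of that stretch: the energy there is still 31.7 kcal/mol above the minimum at the product end of the path. The whole step comes with a -53.1 kcal/mol reaction energy at B3LYP-D3(BJ)/def2-SVP in the gas phase, in electronic energy, between the minima at the two ends of the path.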